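`C[N:5]1C[CH:6]=[C:3](O)[C:2]1=[O:8]`

As drawn, both reactants are five-membered lactams. N5 carries a methyl group and is bonded to the carbonyl carbon C2, which bears O8. C2 is joined to C3, which carries a hydroxy group and is doubly bonded to C6. A methylene group links C6 back to N5. In the step considered, `C[N:5]1C[CH:6]=[C:3](O)[C:2]1=[O:8]>>C[N:5]1C[CH:6]1[C:3](O)=[C:2]=[O:8]`, N5-C2 breaks and N5-C6 forms, giving a three-membered ring with a ketene unit outside it. The two members differ only in the group on C6: hydrogen in `CN1CC=C(O)C1=O`, hydroxy in `CN1CC(O)=C(O)C1=O`. The varied group therefore stands directly on an atom that receives a new bond.

The forecaster reasoned that a hydroxy group on C6 would push electron density into the double bond and on toward the carbonyl group. It reasoned that this would stabilise the reactant and would make C6 a poorer target for the nitrogen lone pair. The forecaster expected both effects to act against the hydroxy member, and it expected the hydrogen member to have the lower barrier by a clear margin.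

For what follows, energies are given in electronic energy at ωB97M-V/def2-TZVP//B3LYP-D3(BJ)/def2-SVP in the gas phase, unless something else is named, and a barrier is counted from the minimum at the reactant end of the path. On the question of which member lies below the other, the blind forecast that the hydrogen member would have the lower barrier does not hold: the barrier in electronic energy above the minimum at the reactant end of the path at ωB97M-V/def2-TZVP//B3LYP-D3(BJ)/def2-SVP in the gas phase for the hydrogen member, 98.1 kcal/mol, is higher than that for the hydroxy member, 80.4 kcal/mol. As to the size of the gap, the blind forecast of 4.0 kcal/mol for the gap by which the hydrogen member would lie below the other, both barriers taken in electronic energy above the minimum at the reactant end of the path at ωB97M-V/def2-TZVP//B3LYP-D3(BJ)/def2-SVP in the gas phase, came out 21.7 kcal/mol too large. Stated from one member to the other, the barrier in electronic energy above the minimum at the reactant end of the path at ωB97M-V/def2-TZVP//B3LYP-D3(BJ)/def2-SVP in the gas phase of the hydroxy member lies 17.7 kcal/mol below that of the hydrogen member.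

The transition states can now be set side by side; the bond orders are of Wiberg's kind, in the IAO basis and the charges are IAO charges, at B3LYP-D3(BJ)/def2-SVP. The bond that ends on the varied carbon is N5-C6. For it, the share of its change in bond order that N5-C6 has made at the transition state of the hydrogen member, 58%, and that at the transition state of the hydroxy member, 58%, are about the same. The other bond at nitrogen is N5-C2, and here the share of its change in bond order that N5-C2 has made at the transition state of the hydroxy member, 52%, is larger than that at the transition state of the hydrogen member, 45%. In the calculation, the transition state is central in both members.

The charges on the reacting atoms come next, starting at the substituted carbon, where the charge on C6 at the transition state of the hydroxy member, 0.31 e, is more positive than that at the transition state of the hydrogen member, 0.01 e. At the carbonyl carbon, the charge on C2 at the transition state of the hydrogen member, 0.33 e, is more negative than that at the transition state of the hydroxy member, 0.36 e. At the migrating nitrogen, the charge on N5 at the transition state of the hydrogen member, -0.16 e, is more positive than that at the transition state of the hydroxy member, -0.20 e.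

Where the step ends is also given for both members: the reaction energy in electronic energy between the minima at the two ends of the path at ωB97M-V/def2-TZVP//B3LYP-D3(BJ)/def2-SVP in the gas phase for the hydrogen member, 66.9 kcal/mol, is higher than that for the hydroxy member, 61.7 kcal/mol.

At the level of the geometry itself, the hydrogen member has a barrier of 98.4 kcal/mol in electronic energy above the minimum at the reactant end of the path at B3LYP-D3(BJ)/def2-SVP in the gas phase for the hydrogen member. The hydroxy member has a barrier of 81.5 kcal/mol in electronic energy above the minimum at the reactant end of the path at B3LYP-D3(BJ)/def2-SVP in the gas phase for the hydroxy member.

Which charge goes along with the barrier in this pair?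

In this pair the lower barrier in electronic energy above the minimum at the reactant end of the path at ωB97M-V/def2-TZVP//B3LYP-D3(BJ)/def2-SVP in the gas phase goes with the more negative charge on N5 at the transition state.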